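A: The forecaster looked at this step: `c1c(c(ccc1-c1c2c(CCN(C2)[C:9](=[O:6])[O:4][C:8](C)(C)[CH3:5])n[nH]1)OC)OC>>[C:9]([OH:6])(N1Cc2c(n[nH]c2-c2ccc(OC)c(OC)c2)CC1)=[O:4].[CH2:5]=[C:8](C)C`. Its first thought was that the tertiary centre C8 should carry positive charge well.

B: What is the step, as drawn?

A: This is a loss of isobutene from a tert-butyl carbamate.

B: What did the forecaster make of that charge on C8?

A: The forecaster pictured a tight ion pair at the transition state. It expected a tert-butyl cation-like fragment sitting on a carbamate-like anion.

B: And the nitrogen in the ring beside the carbonyl?

A: The forecaster reasoned that this nitrogen should donate electron density into the carbonyl. That should make O6 more basic, but the forecaster was mistaken in thinking that it should also help the departing group carry negative charge, which such donation makes harder.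

B: What about the pyrazole and the dimethoxyphenyl group?

A: The forecaster judged that they should have almost no direct effect. Their link to the carbamate was thought to run through saturated carbons.

B: What did all this mean for the barrier?

A: The forecaster argued that nothing would stabilise the charge separation in the gas phase. It expected the barrier to reflect that.

B: And where should H5 sit between C5 and O6?

A: The forecaster expected H5 near the symmetric point. It reasoned that a basic oxygen pulling on an acidified methyl group should make the transfer fairly advanced. It also reasoned that the strength of the forming O6-H5 bond should hold the transition state near that symmetric point. It expected C5-H5 to be clearly stretched from its normal length.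

B: Now the calculation. What stands behind its numbers?

A: The zero is the minimum on the reactant side, with gas-phase electronic energy. Geometries and energies rest on OrbMol v2, a neural network potential. The potential aims to copy ωB97M-V in def2-TZVPD. A small network taught on like steps at the potential's target DFT level adjusted the electronic energies and left the geometries unchanged.

B: How high does the barrier lie?

A: The computed step has a barrier that comes to 42.6 kcal/mol. The blind forecast of 40.0 kcal/mol for the barrier lies 2.6 kcal/mol under the calculated value. One initial conformer lies behind the barrier.

B: And the overall energy of the step?

A: The computed step carries an 11.5 kcal/mol reaction energy between the minima at either end, with the products still together as one complex.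

B: What happens at the bond to the tert-butyl group?

A: The reactant has O4-C8 of length 1.46 Å in the path's first minimum. The saddle point shows O4-C8 at 2.15 Å. GFN2-xTB supplied the bond orders, of Wiberg's kind. That same structure has a bond order of 0.23 for O4-C8 at the saddle point.

B: And around C9, and in the alkene fragment?

A: At C9 the transition state holds a bond order of 1.33 for C9-O6 and a bond order of 1.42 for C9-O4. In the alkene fragment the optimised structure shows a bond order of 1.35 for C8-C5.

B: Now the hydrogen, from the carbon side.

A: The reactant has C5-H5 of length 1.09 Å at the reactant end of the path. At the transition state the computation finds a bond order of 0.54 for C5-H5 at the saddle, with C5-H5 measuring 1.26 Å at the saddle point; the forecast of 1.32 Å for C5-H5 is 0.06 Å longer than the calculated value.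

B: And from the oxygen side?

A: The product has an O6-H5 separation of 0.98 Å at the path's end. The saddle point carries a bond order of 0.29 for O6-H5 at the saddle, with O6-H5 of length 1.38 Å in the transition state. The guess of 1.29 Å for O6-H5 is 0.09 Å shorter than the calculated value. Zero-point energy is missing from the electronic energies, while a hydrogen moves in this step.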